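How high is the barrier of this step? Hold that question for a moment and turn first to the drawing, where everything you need to read begins.

`[CuH:1]<-1<-2(<-[P](CC[P]1(C)C)(C)C)<-[CH:3](Cn1nc(c3c(cccc3)c1=O)Cc1ccccc1)=[CH2:4]2>>[Cu:1]<-1(<-[P](C)(C)CC[P]1(C)C)[CH2:4][CH2:3]Cn1nc(Cc2ccccc2)c2ccccc2c1=O`

In kind, the step is an insertion of an alkene into a copper-hydrogen bond that leaves copper on the end carbon. What sits on the metal? The ligands of Cu1 at the start include bis(dimethylphosphino)ethane, with both of its phosphorus atoms bonded to Cu1 in a chelate ring. Cu1 also carries H1, and it holds the alkene C3-C4 side-on. Now look at that alkene. C4 is a terminal methylene carbon, while C3 carries one hydrogen and a methylene group. That methylene group is bonded to a ring nitrogen of a fused ring system, which bears a carbonyl group and a benzyl group. Which atoms move? In the drawing C3-H1 forms, and Cu1-H1 and Cu1-C3 break. In the final form, Cu1 still holds the chelating ligand and is bonded to C4, and the former H1 sits on C3. The fused ring system simply travels along.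

Both geometries and energies were taken from OrbMol v2 (a neural network potential); the potential was trained to reproduce ωB97M-V/def2-TZVPD, and geometries and energies carry a correction from a small network, which learned at that level from related steps but from none that leave copper on the end carbon.

Now the open questions. Which way round does the alkene add? The drawing set the direction of addition, the calculation did not find it, and the direction that puts Cu1 on C3 is not part of this account. Does anything else in the molecule compete for the hydride? Whether the hydride would take another group of the molecule first was not examined. And what about the neighbouring steps? Only this one step of the cycle was computed. Which spin state applies along the path? The complex was computed as a singlet throughout.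

Follow the shape next. What happens to the hydride on its way across? Cu1-H1 goes from 1.59 Å before the step to 1.62 Å at the transition state. And the carbon that receives it? C3-H1 is 1.62 Å at the saddle. How does the metal hold that carbon? Cu1-C3 is 2.16 Å before the step and 2.10 Å in the transition structure. What about the alkene itself? C3-C4 passes from 1.36 Å before the step to 1.43 Å in the transition state. And after the step? Bond lengths at the end are not given, as too few were checked.

Turn to the energies now. The measure is gas-phase electronic energy, from the starting form. Here is the answer to the opening question: the step demands an 11.9 kcal/mol barrier. A single initial conformer lies behind the barrier. Where does the path end? Counted from the start, the final form is 12.1 kcal/mol lower. And what about vibrational energy? Electronic energies hold no zero-point energy, and a hydrogen moves in this step.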